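How high is the barrier of this step, and what does its transition state look like: `C1[CH:4]=[CH:7][CH:5]=[CH:2]1.O=C(C(F)(F)F)[C:9]#[C:8]c1ccccc1>>O=C(C(F)(F)F)[C:9]1=[C:8](c2ccccc2)[C@H:2]2C[C@@H:4]1[CH:7]=[CH:5]2`?

The forecaster thought that the trifluoromethyl ketone on the alkyne would strongly activate the triple bond. The step drawn here, read from left to right, is a Diels-Alder reaction with an alkyne as the dienophile. Turning an acyl group about its bond to the alkyne carbon can give more than one saddle point, and only one of them is given here, so its barrier is not shown to be the lowest; a check of eight reactions of amide, aldehyde, trifluoromethyl ketone and diester alkynes (b3lyp-d3bj with def2-svp, up to five starts each) found two to four, the two lowest about the same in height on six, close on two. Partner A is `[CH:7]1=[CH:4]C[CH:2]=[CH:5]1`, which bears C2, C4, C5 and C7, and partner B is `O=C([C:9]#[C:8]c1ccccc1)C(F)(F)F`, which bears C8 and C9.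

Let us read the drawing together. C9 carries the trifluoroacetyl group and C8 the phenyl group. The two bonds that form are C4-C9 and C2-C8. C7-C5 rises to a double bond, while C4-C7 and C5-C2 drop to a single bond. The triple bond C9-C8 is drawn as a double bond in the product. At the transition state the reacting atoms form a ring of six atoms.

Now back to the forecast. The forecaster judged partner A to be an electron-rich diene with its ends held close together. It reasoned that the electronic gap between the partners should be small. Bending the two carbons of the triple bond would cost energy, and an alkyne should be a more reluctant partner than an alkene. The forecaster inferred a barrier from these two effects.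

For the geometry, the forecaster reasoned that the carbonyl group should polarize the triple bond and that C4 should draw closer to C9. The forecaster expected C2-C8 to lag because phenyl conjugation would stabilize developing charge at C8. The forecaster expected C4-C9 to be the shorter of the two, and it expected C2-C8 to be the longer. The forecaster pictured long bonds and a triple bond hardly bent, and it concluded that the transition state should be early.

Now we can turn to the calculation. Unless the sentence names something else, read every energy as electronic energy at PBE0-D3(BJ)/def2-SVP on geometries from B3LYP-D3(BJ)/def2-SVP in the gas phase and every barrier as measured from the separated molecules. The climb opens with an 8.6 kcal/mol barrier in electronic energy above the separated molecules at B3LYP-D3(BJ)/def2-SVP in the gas phase. Then comes a 6.4 kcal/mol barrier in electronic energy above the separated molecules at PBE0-D3(BJ)/def2-SVP//B3LYP-D3(BJ)/def2-SVP in the gas phase. The blind forecast of 13.0 kcal/mol for the barrier in electronic energy above the separated molecules at PBE0-D3(BJ)/def2-SVP//B3LYP-D3(BJ)/def2-SVP in the gas phase turned out 6.6 kcal/mol too high.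

What goes into that climb? Pulling partner A into its saddle-point shape takes an electronic distortion energy of partner A of 13.6 kcal/mol at B3LYP-D3(BJ)/def2-SVP in the gas phase. Partner B needs an electronic distortion energy of partner B of 16.1 kcal/mol at B3LYP-D3(BJ)/def2-SVP in the gas phase. Against these stands an electronic interaction energy of -21.0 kcal/mol between the two distorted partners at the transition state at B3LYP-D3(BJ)/def2-SVP in the gas phase. Beyond the saddle point lies the product, with a reaction energy that comes to -50.2 kcal/mol in electronic energy between the separate, relaxed molecules of the two sides at PBE0-D3(BJ)/def2-SVP//B3LYP-D3(BJ)/def2-SVP in the gas phase.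

Let us look at the two new bonds one at a time. The optimised saddle point has C4-C9 measuring 2.65 Å at the transition state. The forecast of 2.15 Å for C4-C9 turned out 0.50 Å too short. Its partner bond appears in the same structure as C2-C8 measuring 1.96 Å. The forecast of 2.45 Å for C2-C8 turned out 0.49 Å too long. For scale, the finished molecule has C4-C9 measuring 1.55 Å at the product end of the path and C2-C8 measuring 1.55 Å.

How far has each bond travelled? The charges are IAO charges and the bond orders are of Wiberg's kind, in the IAO basis, at B3LYP-D3(BJ)/def2-SVP. The saddle point carries C4-C9 with a bond order of 0.15 at the transition state beside C2-C8 with a bond order of 0.47. The ring of partner A has C4-C7 with a bond order of 1.55, C5-C2 with a bond order of 1.36 and C7-C5 with a bond order of 1.37. Partner B keeps C9-C8 with a bond order of 2.24. C4-C9 has covered 16% of the way to its product bond order, and C2-C8 has covered 48% of the way to its product bond order. The calculation also assigns the structure a synchronicity of 0.50 at the transition state. The two forming bonds have made 32% of their change in bond order on average at the transition state. The blind forecast that the transition state would be early holds: the saddle point is early. For steps of this kind the more reliable ωB97M-V/def2-TZVP puts the reaction energy about 10 kcal/mol higher than PBE0-D3(BJ)/def2-SVP does, which would make it about -40 kcal/mol for this step. ωB97M-V/def2-TZVP also gives this step a barrier of 14.7 kcal/mol.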